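Take nothing on trust and start with what is drawn: `O=[C:9]=[C:3](Cl)Cl.CC[C:4]#[C:7]CC(=O)OC>>CC[C:4]1=[C:7](CC(=O)OC)[C:3](Cl)(Cl)[C:9]1=O`. C3 carries two chlorine atoms and is double-bonded to C9, and C9 carries the oxygen. In the other molecule C4 carries an ethyl group, and C7 carries a methylene group that bears the methyl ester. C4 and C7 are joined by a triple bond. Comparing the two sides, C3-C7 forms and C9-C4 forms, which closes a ring of four carbon atoms. C3-C9 drops to a single bond, and C4-C7 is drawn double in the product. The step drawn here, read from left to right, is a [2+2] cycloaddition of a ketene with an alkyne to a cyclobutenone.

That much the drawing settles. It leaves the height of the saddle point open. How high does it stand above the two separated molecules? And is that height one number, or several, depending on the kind of energy quoted? A sceptic asks for the convention before any figure: energies are given in electronic energy at ωB97M-V/def2-TZVP//B3LYP-D3(BJ)/def2-SVP in the gas phase and a barrier is counted from the separated molecules, unless something else is named. On that convention, the saddle point stands at a barrier of 11.8 kcal/mol at ωB97M-V/def2-TZVP//B3LYP-D3(BJ)/def2-SVP in the gas phase, in electronic energy, above the separated molecules.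

Is the bare electronic energy enough? With the first correction, the step has a barrier of 12.3 kcal/mol at ωB97M-V/def2-TZVP//B3LYP-D3(BJ)/def2-SVP in the gas phase, in electronic energy with zero-point energy, above the separated molecules. Going from electronic energy to electronic energy with zero-point energy at B3LYP-D3(BJ)/def2-SVP in the gas phase moves the barrier, counted from the separated molecules, by 0.5 kcal/mol: the two values count as about the same.

Enthalpy is the next thing to check. Here the step has a barrier of 11.9 kcal/mol at ωB97M-V/def2-TZVP//B3LYP-D3(BJ)/def2-SVP in the gas phase, in enthalpy, above the separated molecules. Going from electronic energy to enthalpy at B3LYP-D3(BJ)/def2-SVP in the gas phase moves the barrier, counted from the separated molecules, by 0.1 kcal/mol: the two values count as about the same.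

What happens once the free energy is asked for? The harmonic treatment comes to a barrier of 26.1 kcal/mol at ωB97M-V/def2-TZVP//B3LYP-D3(BJ)/def2-SVP in the gas phase, in free energy (harmonic, 1 atm), above the separated molecules. Going from electronic energy to free energy (harmonic, 1 atm) at B3LYP-D3(BJ)/def2-SVP in the gas phase raises the barrier, counted from the separated molecules, by 14.3 kcal/mol.

Does the handling of the low modes matter? Treated the other way, they bring a barrier of 26.5 kcal/mol at ωB97M-V/def2-TZVP//B3LYP-D3(BJ)/def2-SVP in the gas phase, in free energy (low modes after Grimme, 1 atm), above the separated molecules. Going from electronic energy to free energy (low modes after Grimme, 1 atm) at B3LYP-D3(BJ)/def2-SVP in the gas phase raises the barrier, counted from the separated molecules, by 14.7 kcal/mol.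

One choice remains open. A standard state of a free energy for dissolved species is the reference concentration at which each molecule is counted, a fixed molarity in place of a fixed pressure. What do the two treatments give on that reference? The harmonic one comes to a barrier of 24.2 kcal/mol at ωB97M-V/def2-TZVP//B3LYP-D3(BJ)/def2-SVP in the gas phase, in free energy (harmonic, 1 M), above the separated molecules. Going from electronic energy to free energy (harmonic, 1 M) at B3LYP-D3(BJ)/def2-SVP in the gas phase raises the barrier, counted from the separated molecules, by 12.4 kcal/mol. The treatment of the low modes comes to a barrier of 24.6 kcal/mol at ωB97M-V/def2-TZVP//B3LYP-D3(BJ)/def2-SVP in the gas phase, in free energy (low modes after Grimme, 1 M), above the separated molecules. Going from electronic energy to free energy (low modes after Grimme, 1 M) at B3LYP-D3(BJ)/def2-SVP in the gas phase raises the barrier, counted from the separated molecules, by 12.8 kcal/mol.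

Where does the step lead, once the ring is closed? The step has a reaction energy of -52.2 kcal/mol at ωB97M-V/def2-TZVP//B3LYP-D3(BJ)/def2-SVP in the gas phase, in electronic energy, between the minima at the two ends of the path. The path shows a reaction energy of -52.3 kcal/mol at B3LYP-D3(BJ)/def2-SVP in the gas phase, in electronic energy, between the minima at the two ends of the path.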